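A ketene group and a methoxymethyl group mark the two ends of the chain in `COC/[CH:6]=[CH:7]/[CH:8]=[CH:1]\[CH:4]=[C:2]=O>>COC[C@H:6]1[CH:7]=[CH:8][CH:1]=[CH:4][C:2]1=O`. As drawn, from left to right, this step is a six-electron ring closure of a dienylketene to a cyclohexa-2,4-dienone. C2 is the central carbon of the ketene group, with a double bond to oxygen, a double bond to C4 and no hydrogen. C6 stands at the opposite end of the chain, with one hydrogen, the methoxymethyl group and a double bond to C7. The reactant is an open chain in which double bonds at C7-C6, C1-C8 and C2-C4 alternate with single bonds at C8-C7 and C4-C1; the C7-C6 double bond is drawn trans and the C1-C8 double bond cis. The product is a cyclic ketone with a six-membered ring of C2, C4, C1, C8, C7 and C6. The new bond is C2-C6, which closes that ring. C7-C6, C1-C8 and C2-C4 each drop to a single bond, while C8-C7 and C4-C1 each rise to a double bond. C2 is now a carbonyl carbon bonded to C4 and C6. C6 bears four different partners, C2, C7, hydrogen and the methoxymethyl group, and is drawn as a stereocentre of one configuration. By reaction energy is meant the difference between the reactant and the product, each at its lowest located minimum; one set of geometries, optimised at B3LYP-D3(BJ)/def2-SVP, serves both levels; all energies are electronic energies in the gas phase. The reaction energy of this step is -23.3 kcal/mol at M06-2X/def2-TZVP, -25.6 kcal/mol at ωB97M-V/def2-TZVP; that is a shift of -2.3 kcal/mol. In this class, with 127 steps counted, the same change of level shifts the reaction energy by -2.3 kcal/mol in the median, by -3.1 kcal/mol to -1.8 kcal/mol in eight of ten; among those counted, this step lies inside that span. For a further step in this class, the reaction energy at ωB97M-V/def2-TZVP is estimated as the one at M06-2X/def2-TZVP less 2.3 kcal/mol, allowing 0.8 kcal/mol, as far as that span reaches from the median; such a margin covers the move from one level to the other and says nothing of the error left at the second. On this step -23.3 kcal/mol less 2.3 kcal/mol gives -25.6 kcal/mol, which is the value computed at ωB97M-V/def2-TZVP to the tenth.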